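`C/[N+:4]([CH2-:6])=[CH:5]/C#N.Cl[C:1]#[CH:9]`

A cyano group and a hydrogen sit on C5 of `C/[N+:4]([CH2-:6])=[CH:5]/C#N`, and C5 is double-bonded to N4, which carries a methyl group and a formal positive charge. On the other side of N4 stands C6, a methylene end with a formal negative charge. The partner is chloroacetylene, `Cl[C:1]#[CH:9]`: chlorine on C1, hydrogen on C9, and a triple bond between them. The two molecules join end to end. C5 bonds to C1 and C6 bonds to C9, so two new carbon-carbon bonds form and no bond breaks as drawn. The C1-C9 triple bond becomes a double bond, and the carbon-nitrogen double bond at C5 becomes a single bond, which leaves N4 neutral and C6 without its charge. The product, `C[N:4]1[CH2:6][CH:9]=[C:1](Cl)[C@H:5]1C#N`, is a five-membered ring with one nitrogen and one carbon-carbon double bond. In it C5 is a stereocentre, bonded to C1, the chlorine-bearing end of that double bond.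

Of this reaction's class 33 reactions are computed by us and summarised on a card (the numbers of one class's reactions, counted together); each is, as drawn, a 1,3-dipolar cycloaddition of an azomethine ylide to an alkyne; without exception they pair an azomethine ylide with a terminal alkyne; for each the path counted is the one that bonds the substituted carbon of the alkyne to the substituted carbon end of the dipole and takes the dipole in the form with the group on its substituted carbon end trans to its N-methyl group; they have 8 to 11 non-hydrogen atoms in all. Energies are electronic energies at ωB97M-V/def2-TZVP//B3LYP-D3(BJ)/def2-SVP in the gas phase; a barrier counts from the separated molecules. 1.0 kcal/mol is the card's median barrier, and -1.0 kcal/mol to 3.8 kcal/mol holds eight of ten of its barriers; a minus sign means a saddle point that lies below the separated molecules. As an estimate for a member left out, the median of the others has a mean absolute error of 1.9 kcal/mol; for 58% of the members it lies within two kcal/mol. For this reaction the estimate, the median of the other members, is 0.9 kcal/mol. Calculated, this reaction's barrier is 3.7 kcal/mol. Held against the range that eight in ten of the card's barriers fill, this barrier lies at its upper edge, within 0.1 kcal/mol of that end. The estimate stands 2.8 kcal/mol too low, which is larger than the 1.9 kcal/mol that the card errs by on the mean. The card tells the two forming bonds by their length: in each of its reactions the shorter one and the longer one; at the saddle point, the shorter forming bond (C6-C9 here) measures 2.29 Å to 2.53 Å in eight of ten of the card's reactions, 2.44 Å by the card's estimate and 2.44 Å in the calculation; the longer forming bond (C5-C1 here) measures 2.52 Å to 2.72 Å in eight of ten of the card's reactions, 2.61 Å by the card's estimate and 2.52 Å in the calculation.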